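Which bonds have to be made and broken in `O=[N+]([O-])/[C:5](=[CH:7]/[CH:8]=[CH2:2])[CH:9]=[CH2:4]>>O=[N+]([O-])[C:5]1=[CH:9][CH2:4][CH2:2][CH:8]=[CH:7]1`? One new bond has to be made, C2-C4, between the two methylene ends of the open chain. No bond breaks outright: the other five changes on the list are changes of order.

What does the open chain hold as drawn? It is a triene, a run of six carbons in the sequence C2, C8, C7, C5, C9, C4. Its double bonds stand at C2-C8, C7-C5 and C9-C4, and its single bonds at C8-C7 and C5-C9. A nitro group stands on C5, the one carbon of the run that bears no hydrogen.

Can the two ends of the run meet in a ring? The central double bond answers that. C8 and C9 stand on the same side of the C7-C5 double bond, and the nitro group stands on the other side, opposite C8. Both arms of the chain lie on one side of that bond, so C2 and C4 can join and a six-membered ring can close.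

What does the ring look like as drawn? All six carbons of the run are in it. The product is the cyclohexadiene `O=[N+]([O-])[C:5]1=[CH:9][CH2:4][CH2:2][CH:8]=[CH:7]1`, with C2 and C4 as two neighbouring methylene carbons. Three double bonds become two double bonds and one new single bond, so the number of bonding electron pairs stays the same. C5 keeps its nitro group and stays doubly bonded, now to C9 in place of C7.

How high is the saddle point between the open chain and the ring?

Energies are electronic, at B3LYP-D3(BJ)/def2-SVP; the barrier is counted from the minimum at the reactant end of the path; each number in a solvent rests on single points at the gas-phase geometries and is set against the gas phase; 0.5 kcal/mol or less counts as about the same.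

The calculation gives this closure a barrier of 18.4 kcal/mol in the gas phase.

With the conductor-like model, acetonitrile lowers the barrier by 0.5 kcal/mol; toluene lowers it by 0.2 kcal/mol: both count as about the same as in the gas phase.

With SMD, acetonitrile lowers the barrier by 1.1 kcal/mol; toluene lowers it by 0.7 kcal/mol.

The two continuum models part most for acetonitrile: SMD gives a barrier 0.6 kcal/mol lower than the conductor-like model.

The charges are IAO charges.

The labelled atoms are the six carbons of the run as drawn, C2, C8, C7, C5, C9 and C4: C2-C4 forms, C8-C7 and C5-C9 rise to double bonds, and C2-C8, C7-C5 and C9-C4 drop to single bonds.

Signs aside, the labelled atoms bear about as much charge at the transition state as at the reactant end of the path.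

In every 100 steps computed alike whose labelled atoms bear about as much charge, signs aside, at the transition state, acetonitrile in the conductor-like model lowers the barrier in 47, raises it in 18 and leaves it about the same in 35: this step belongs to the 35 with about the same barrier; in SMD acetonitrile lowers this step's barrier.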